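Question: what does the computed free-energy barrier for the ring closure of `C/[CH:9]=[N:4]/[C:7](C)=[C:3](O)O` to `CC1=NC(C)C1(O)O` come to as a rate constant and as a half-life?

The bonds change within a ring of four atoms: C3, C7, N4 and C9. In the labelled reactant `C[C:7](/[N:4]=[CH:9]/C)=[C:3](O)O` these atoms stand in an open chain, with C3 bearing two hydroxyl groups at one end and C9 bearing a methyl group at the other end. The new bond C3-C9 forms. Within the chain, C3-C7 drops to a single bond, C7-N4 rises to a double bond, and C9-N4 drops to a single bond. The outcome as drawn is `C[C:7]1=[N:4][CH:9](C)[C:3]1(O)O`. How high is the barrier to this closure, and how long does a population of starting molecules last against it?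

On the convention for the energy: what follows is free energy (low modes after Grimme, 1 M) at ωB97M-V/def2-TZVP on geometries from B3LYP-D3(BJ)/def2-SVP in the gas phase wherever nothing else is named, with each barrier counted from the minimum at the reactant end of the path. For the closure the calculation finds a barrier of 38.7 kcal/mol in free energy (low modes after Grimme, 1 M) above the minimum at the reactant end of the path at ωB97M-V/def2-TZVP//B3LYP-D3(BJ)/def2-SVP in the gas phase.

A rate constant here is what transition state theory gives for such a barrier at one temperature, for the gas phase. A half-life is the time after which half of the starting molecules are left at that rate constant. Transition state theory yields an Eyring rate constant of 1.4 x 10^-9 s-1 at 393 K (120 °C), from the free energy (low modes after Grimme, 1 M) barrier carried to that temperature. To this rate constant belongs a half-life of 15.8 y at 393 K (120 °C), from the free energy (low modes after Grimme, 1 M) barrier carried to that temperature. Such a time is counted in years. These figures carry a caution.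

None of these times is sharper than the barrier behind it, and a barrier at this level may be off by 3 to 5 kcal/mol, which at room temperature is a factor of about 160 to 4,600 in rate.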